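Start with the groups around the reacting atoms in `C[Si](C)(C)[C:2]([CH2:8][C@H:7](F)[CH:6]=[CH2:9])=[CH2:5]>>C[Si](C)(C)[C:2](=[CH2:8])[CH2:5][CH2:9]/[CH:6]=[CH:7]/F`. C2 carries the trimethylsilyl group and is doubly bonded to the methylene end C5. Its other carbon neighbour in the chain is the methylene carbon C8, which is joined to C7. C7 carries the fluorine and is a stereocentre as drawn. Next to C7 stands C6, doubly bonded to the methylene end C9.

Which bonds must change? Reading the drawing from left to right, the new bond C9-C5 forms and C7-C8 breaks. C6-C7 rises to a double bond, and so does C8-C2. C9-C6 drops to a single bond, and so does C2-C5. On the right, C2 still carries the silyl group, and C7 still carries the fluorine, now on a carbon of the double bond C6-C7.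

The step drawn here, read from left to right, is a Cope rearrangement.

What can be foreseen from these structures? The forecaster pictured a single stage through one transition state. The forecaster reasoned that C7-C8 and C9-C5 would change in a coupled manner and that neither would clearly lead. The forecaster argued that the fluorine on C7 would weaken C7-C8 somewhat and that the silyl group on C2 would be electronically mild. With these two effects the transition state should sit roughly in the middle of the path. The forecaster expected a barrier somewhat lowered by that weakening of C7-C8.

In how many stages does the path run? The blind forecast that the path would run in one stage holds: the path runs in one stage.

Two conventions apply from here on. Energies are given in electronic energy at B3LYP-D3(BJ)/def2-SVP in the gas phase and a barrier is counted from the minimum at the reactant end of the path, unless something else is named. Charges are IAO charges and bond orders are Wiberg bond orders in the IAO basis.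

The atoms to look at are C9 and C5, which are to be joined, and C7 and C8, which are to part. 1% into the stretch of the path in which the bonds change, the electronic energy at B3LYP-D3(BJ)/def2-SVP in the gas phase stands at 10.6 kcal/mol above the minimum at the reactant end of the path; C9-C5 is 2.55 Å long (bond order 0.06), C7-C8 is 1.58 Å long (0.93).

Where does the transition state lie? The transition state is reached at 49% of the stretch of the path in which the bonds change. At the saddle point C2, C5, C9, C6, C7 and C8 form a ring of six atoms in a chair: they lie roughly as in the chair form of cyclohexane. As for its place on the way, the blind forecast that the transition state would be central holds: the two forming and breaking bonds have made 50% of their change in bond order at the transition state, on average: by that measure (under 40% early, over 60% late) it is central; where it lies on the way, in per cent of the stretch, is another measure.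

How high is the climb to that saddle point? The calculation arrives at a barrier that comes to 38.4 kcal/mol above the minimum at the reactant end of the path, in electronic energy at ωB97M-V/def2-TZVP//B3LYP-D3(BJ)/def2-SVP in the gas phase. Beside it stands a barrier that comes to 32.0 kcal/mol above the minimum at the reactant end of the path, in electronic energy at B3LYP-D3(BJ)/def2-SVP in the gas phase. The blind forecast of 31.0 kcal/mol for the barrier in electronic energy above the minimum at the reactant end of the path at B3LYP-D3(BJ)/def2-SVP in the gas phase lies 1.0 kcal/mol under the calculated value and counts as a hit.

Do C9-C5 and C7-C8 change at the same moment, or one after the other? C9-C5 reaches half of its change at 49% of the stretch of the path in which the bonds change; C7-C8 reaches half of its change at 49% of that stretch. The blind forecast that the two bonds would change together along the path is left without a verdict here.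

C9-C5 and C7-C8 are the bonds to read once again. 50% into the stretch of the path in which the bonds change, the electronic energy at B3LYP-D3(BJ)/def2-SVP in the gas phase stands at 31.9 kcal/mol above the minimum at the reactant end of the path; C9-C5 is 2.04 Å long (bond order 0.51), C7-C8 is 2.06 Å long (0.46).

At 50% of that stretch the path is not yet at its end: the energy there lies 31.9 kcal/mol above the minimum at the product end of the path. The calculation finds a 0.0 kcal/mol reaction energy between the minima at the two ends of the path, in electronic energy at B3LYP-D3(BJ)/def2-SVP in the gas phase.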